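What barrier does this step have in two kinds of calculation, and what should I allow for on the next step of its kind?

Start with the groups on the reacting atoms, which you can read off the drawing `C[C:3](N)=[CH2:9].C=[CH:6][NH2:7]>>C=[CH:6][C:3](C)(N)[CH2:9][NH2:7]`: C3 carries a methyl group and an amino group, and C6 carries an amino group whose nitrogen is N7. In this step a carbon-carbon bond forms, a carbon-nitrogen bond forms, a carbon-nitrogen bond breaks and a carbon-carbon double bond becomes a single bond; the steps of its class, steps that start from two molecules, taken from a public data set and computed anew, all share this pattern of bonds between the same elements. In the steps of one class the same bonds change and the same ones share an atom; the members have at most 10 non-hydrogen atoms.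

Take the two molecules in turn. In `C[C:3](N)=[CH2:9]`, the double bond C3-C9 joins the carbon with those two groups to a methylene end, C9, which bears two hydrogens. In `C=[CH:6][NH2:7]`, C6 bears one hydrogen and N7, and a double bond links it to a methylene end that has no label. N7 bears two hydrogens. Between these molecules, C3-C6 forms, C9-N7 forms and N7-C6 breaks, so the nitrogen N7 leaves C6 and ends on C9. C3-C9 drops to a single bond. At the saddle point, C3, C9, N7 and C6 form a ring of four atoms. In the product `C=[CH:6][C:3](C)(N)[CH2:9][NH2:7]`, C3 now bears the methyl group, the amino group, C9 and C6. C9 bears N7 and two hydrogens, and C6 bears one hydrogen and the double bond to its methylene end.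

Electronic energies in the gas phase, barriers from the separated molecules; both levels on geometries from B3LYP-D3(BJ)/def2-SVP. From B3LYP/def2-SVP to B3LYP-D3(BJ)/def2-SVP this step's barrier goes from 68.7 kcal/mol to 62.3 kcal/mol: by -6.4 kcal/mol. Its class, 217 steps computed alike, has a median of -7.1 kcal/mol for that change, with eight of ten from -9.3 kcal/mol to -5.9 kcal/mol: this step lies inside that span. To estimate the barrier at B3LYP-D3(BJ)/def2-SVP of a next step computed alike, take its barrier at B3LYP/def2-SVP, add the median of the class and keep 2.2 kcal/mol as allowance; eight of ten or more of the counted steps lay inside. If nothing is added, this step's barrier at B3LYP/def2-SVP is 6.4 kcal/mol off the one at B3LYP-D3(BJ)/def2-SVP; adding the median gives 61.6 kcal/mol and leaves 0.7 kcal/mol: within the allowance. This step is one of the 217 steps counted.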